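`C/[N:2]=[CH:6]/[C:1](C1OCCO1)=[N+:7]=[N-:8]`

A methyl group sits on N2, one hydrogen atom on C6, and a dioxolane ring, joined through its acetal carbon, on C1 in the structures `C/[N:2]=[CH:6]/[C:1](C1OCCO1)=[N+:7]=[N-:8]>>C[n:2]1[cH:6][c:1](C2OCCO2)[n:7][n:8]1`. The step drawn here, read from left to right, is a ring closure of an alpha-diazoimine to a 1,2,3-triazole. The reactant is an open chain of five labelled atoms, running N2, C6, C1, N7, N8. N2 is the imine nitrogen, doubly bonded to C6, and the methyl group is its one substituent outside the chain. C6 is the imine carbon, bonded to N2, to its hydrogen atom and to C1. C1 is the diazo carbon, and the dioxolane ring stands on it as the one substituent outside the chain. N7 is the central atom of the diazo group and carries the formal positive charge. N8 is the terminal atom of that group, carries the formal negative charge, and has N7 as its one neighbour. The dioxolane ring has two oxygen atoms, both bonded to its acetal carbon, and neither bears a label. N2 and N8 stand at the two ends of the labelled chain. The one bond that forms is N2-N8, and it closes the chain into a ring. N2-C6 and C1-N7 drop to single bonds and C6-C1 rises to a double bond in a Kekulé drawing of the product. The product is a five-membered ring with no formal charges, in which N2 bears the methyl group and has N8 as a new neighbour.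

The geometries come from B3LYP-D3(BJ)/def2-SVP; the barriers, electronic energies in the gas phase, count from the reactant at its lowest located minimum. From B3LYP-D3(BJ)/def2-SVP to B3LYP-D3(BJ)/def2-TZVP this step's barrier goes from 9.2 kcal/mol to 9.3 kcal/mol: by +0.1 kcal/mol. Over 64 steps of the class, computed alike, that change has a median of +1.0 kcal/mol; its middle eight tenths run from +0.4 kcal/mol to +1.3 kcal/mol: this step lies under the lower end of that span. In eight of ten or more of these steps the class's median, added to the barrier at B3LYP-D3(BJ)/def2-SVP, gave the barrier at B3LYP-D3(BJ)/def2-TZVP to within 0.6 kcal/mol: on a next step of the class computed alike allow for that much. Tried on this step: 10.2 kcal/mol expected, 9.3 kcal/mol found at B3LYP-D3(BJ)/def2-TZVP: off by 0.9 kcal/mol, outside the allowance.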